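In `C=C(c1ccc(Br)cc1)/[CH:3]=[CH:2]\[CH:8]=[CH:4]/[CH3:5]>>C=C(c1ccc(Br)cc1)[CH2:3]/[CH:2]=[CH:8]\[CH:4]=[CH2:5]`, the bond to make is H5-C3 and the bond to break is H5-C5. As drawn, from left to right, this step is a [1,5]-sigmatropic hydrogen shift.

The reactant `C=C(/C=C\C=C/C)c1ccc(Br)cc1` is an open-chain triene with a methyl group at one end and a para-bromophenyl group near the other. One neutral molecule on each side, with no formal charges drawn.

Walking the chain from the methyl end: C5 is the methyl carbon and carries H5 plus two further hydrogens. It is joined to C4 by a single bond. C4-C8 is a double bond, drawn cis, C8-C2 is a single bond, and C2-C3 is a double bond, also drawn cis. C4, C8, C2 and C3 each bear one hydrogen. Beyond C3 stands an unlabelled carbon that bears the para-bromophenyl ring and a double bond to a terminal methylene. That carbon, its methylene and the ring with its bromine are drawn the same on both sides, and none of their bonds changes.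

Note for later: the two ends for H5 are C5 and C3, and between them lie C4, C8 and C2.

The same step rewrites the chain between those two ends, bond by bond. C5-C4 rises to a double bond. C4-C8 drops to a single bond. C8-C2 rises to a double bond. C2-C3 drops to a single bond.

New in the product `[CH2:5]=[CH:4]/[CH:8]=[CH:2]\[CH2:3]C(=C)c1ccc(Br)cc1`: C3 is a methylene bearing the former H5, a saturated link between C2 and the unlabelled carbon, and C5 is a terminal methylene with its two remaining hydrogens. The new C8-C2 double bond is drawn cis, with C3 and C4 on the same side. The product has no methyl group.

Counted from the reactant at its lowest located minimum; in this class one molecule passes through the saddle point; all at B3LYP-D3(BJ)/def2-SVP, geometries and harmonic frequencies too, as an ideal gas at 298.15 K and 1 atm. Added here are the changes in zero-point energy and thermal enthalpy and the entropy term, which is minus the temperature times the change in entropy. A correction of -1.4 kcal/mol leads from 37.9 kcal/mol in electronic energy to 36.5 kcal/mol in free energy. Four in five of 610 counted reactions of the class show a correction from -2.9 kcal/mol to -1.1 kcal/mol, median -1.9 kcal/mol; here it lies inside that range. Taking 1.9 kcal/mol off the electronic barrier of each of these reactions gave the one in free energy to within 1.0 kcal/mol in at least four cases in five: the margin to keep. Here: 37.9 kcal/mol less 1.9 kcal/mol leaves 36.0 kcal/mol, against 36.5 kcal/mol computed: 0.5 kcal/mol apart, inside the margin.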